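In the diene `O=C[C:4]([CH:6]=[CH2:5])=[CH2:9]`, C4 bears a formyl group and lies between the methylene end C9 and the vinyl unit made of C6 and C5. The partner is `c1csc([CH:3]=[O:1])c1`, an aldehyde whose carbonyl carbon C3 is attached directly to a thiophene ring and is doubly bonded to O1. The product `O=C[C:4]1=[CH:6][CH2:5][C@H:3](c2cccs2)[O:1][CH2:9]1` is a six-membered ring with one oxygen atom in it; C3 still carries the thienyl group and has become a stereocentre, and the formyl group remains on C4.

Reading the two sides against each other gives the bond changes. C5-C3 forms and C9-O1 forms. C5-C6 drops to a single bond, C4-C9 drops to a single bond, and C3-O1 drops to a single bond. C6-C4 rises to a double bond. At the saddle point the reacting atoms form a ring of six atoms, and the located structure is the endo one.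

The saddle point and the minima on both sides were optimised at B3LYP-D3(BJ)/def2-SVP in the gas phase; each further level is a single point on those structures. How high is the barrier, and what does the step release? For what follows, energies are given in electronic energy at B3LYP-D3(BJ)/def2-SVP in the gas phase, unless something else is named, and a barrier is counted from the separated molecules. The optimisation level yields a barrier in electronic energy above the separated molecules at B3LYP-D3(BJ)/def2-SVP in the gas phase that comes to 16.5 kcal/mol. For the overall change it yields a reaction energy of -24.9 kcal/mol in electronic energy between the separate, relaxed molecules of the two sides at B3LYP-D3(BJ)/def2-SVP in the gas phase.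

What does each of the remaining levels return for this one saddle point? Taking the Pople-type basis set next, the single points give a barrier in electronic energy above the separated molecules at B3LYP-D3(BJ)/6-31G(d)//B3LYP-D3(BJ)/def2-SVP in the gas phase that comes to 16.5 kcal/mol, and going from B3LYP-D3(BJ)/def2-SVP to B3LYP-D3(BJ)/6-31G(d)//B3LYP-D3(BJ)/def2-SVP, in electronic energy in the gas phase, moves the barrier, counted from the separated molecules, by 0.0 kcal/mol, which counts as about the same. The accompanying value for the two sides is a reaction energy of -24.3 kcal/mol in electronic energy between the separate, relaxed molecules of the two sides at B3LYP-D3(BJ)/6-31G(d)//B3LYP-D3(BJ)/def2-SVP in the gas phase.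

With that basis set kept, the next level in the series has a barrier in electronic energy above the separated molecules at B3LYP/6-31G(d)//B3LYP-D3(BJ)/def2-SVP in the gas phase that comes to 26.9 kcal/mol. Against the geometry's own level, going from B3LYP-D3(BJ)/def2-SVP to B3LYP/6-31G(d)//B3LYP-D3(BJ)/def2-SVP, in electronic energy in the gas phase, raises the barrier, counted from the separated molecules, by 10.4 kcal/mol. Alongside it stands a reaction energy of -16.2 kcal/mol in electronic energy between the separate, relaxed molecules of the two sides at B3LYP/6-31G(d)//B3LYP-D3(BJ)/def2-SVP in the gas phase.

The two triple-zeta levels remain. One of them gives a barrier in electronic energy above the separated molecules at B3LYP-D3(BJ)/def2-TZVP//B3LYP-D3(BJ)/def2-SVP in the gas phase that comes to 20.4 kcal/mol, along with a reaction energy of -18.3 kcal/mol in electronic energy between the separate, relaxed molecules of the two sides at B3LYP-D3(BJ)/def2-TZVP//B3LYP-D3(BJ)/def2-SVP in the gas phase. In terms of the shift, going from B3LYP-D3(BJ)/def2-SVP to B3LYP-D3(BJ)/def2-TZVP//B3LYP-D3(BJ)/def2-SVP, in electronic energy in the gas phase, raises the barrier, counted from the separated molecules, by 3.9 kcal/mol. The other gives a barrier in electronic energy above the separated molecules at PBE0-D3(BJ)/def2-TZVP//B3LYP-D3(BJ)/def2-SVP in the gas phase that comes to 16.8 kcal/mol, along with a reaction energy of -28.9 kcal/mol in electronic energy between the separate, relaxed molecules of the two sides at PBE0-D3(BJ)/def2-TZVP//B3LYP-D3(BJ)/def2-SVP in the gas phase. For this final entry, going from B3LYP-D3(BJ)/def2-SVP to PBE0-D3(BJ)/def2-TZVP//B3LYP-D3(BJ)/def2-SVP, in electronic energy in the gas phase, moves the barrier, counted from the separated molecules, by 0.3 kcal/mol, which counts as about the same.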